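Start with what you can read off the drawing: `C[c:7]1o[c:2](C)[cH:1][cH:5]1.O=C(C(F)(F)F)[CH:9]=[CH2:6]>>C[C@:7]12O[C@:2](C)([CH:1]=[CH:5]1)[C@@H:9](C(=O)C(F)(F)F)[CH2:6]2`. The five-membered ring `C[c:7]1[cH:5][cH:1][c:2](C)o1` carries a methyl group on C2 and another on C7, and both of these carbons are bonded to the ring oxygen. Its partner `[CH2:6]=[CH:9]C(=O)C(F)(F)F` has a trifluoroacetyl group on C9, while C6 is a plain methylene end. Two bonds form, C7-C6 and C2-C9, and the reacting atoms make a ring of six atoms. Along the way C6-C9 drops to a single bond and C5-C1 rises to a double bond.

What do we change? The group on C9. In `[CH2:6]=[CH:9]C=O` a formyl group stands there. So the change sits on an atom that gains a bond. The carbonyl carbon attached to C9 bears a hydrogen in the formyl member and a trifluoromethyl group in the trifluoroacetyl member.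

What would you expect from the structures alone? The forecaster reasoned that the trifluoromethyl group would make the carbonyl a much stronger acceptor. That should bring more charge transfer and more stabilization into the transition state. The forecaster concluded that the trifluoroacetyl member would have the lower barrier, and it guessed a size for the gap.

Barriers are counted from the separated molecules; unless something else is named they are given in electronic energy, in the gas phase, at ωB97M-V/def2-TZVP//B3LYP-D3(BJ)/def2-SVP. Each member's transition state is the exo one; the endo paths are not compared here. The blind forecast that the trifluoroacetyl member would have the lower barrier holds: the barrier in electronic energy above the separated molecules at ωB97M-V/def2-TZVP//B3LYP-D3(BJ)/def2-SVP in the gas phase for the trifluoroacetyl member, 11.4 kcal/mol, is lower than that for the formyl member, 17.4 kcal/mol. For the size of the gap, the blind forecast of 3.0 kcal/mol for the gap by which the trifluoroacetyl member would lie below the other, both barriers taken in electronic energy above the separated molecules at ωB97M-V/def2-TZVP//B3LYP-D3(BJ)/def2-SVP in the gas phase, came out 3.0 kcal/mol too small. In the calculation, the barrier in electronic energy above the separated molecules at ωB97M-V/def2-TZVP//B3LYP-D3(BJ)/def2-SVP in the gas phase of the trifluoroacetyl member lies 6.0 kcal/mol below that of the formyl member.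

Now turn to the two transition states. The group we changed stands on C9. The next bond to ask about is C2-C9. How long is it in each member? C2-C9 at the transition state of the formyl member, 2.56 Å, is shorter than that bond at the transition state of the trifluoroacetyl member, 2.63 Å.

Now you want the bond at the methylene end, and how far each new bond has come. The bond orders are of Wiberg's kind, in the IAO basis, at B3LYP-D3(BJ)/def2-SVP. The two members are about the same in the C7-C6 distance, the share of its change in bond order that C7-C6 has made and the share of its change in bond order that C2-C9 has made, all at the transition state.

Within each member, compare the two new bonds. At the transition state of the trifluoroacetyl member, C7-C6 is further along than C2-C9, and at the transition state of the formyl member, C2-C9 is less advanced than C7-C6.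

Where does the step end? Computed for the product side, the reaction energy in electronic energy between the separate, relaxed molecules of the two sides at ωB97M-V/def2-TZVP//B3LYP-D3(BJ)/def2-SVP in the gas phase for the trifluoroacetyl member, -14.6 kcal/mol, is lower than that for the formyl member, -13.5 kcal/mol.

And the C2-C9 distance at the transition state: how does it go with the barrier in this pair? In this pair the lower barrier in electronic energy above the separated molecules at ωB97M-V/def2-TZVP//B3LYP-D3(BJ)/def2-SVP in the gas phase goes with the longer C2-C9 distance at the transition state.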